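What can be read off the drawings before any energy is known? The dipole `CC(C)[C:4]#[N+:5][O-:1]` carries an isopropyl group on C4, which is joined to N5, and N5 bears the oxide oxygen O1. The alkene `[CH2:6]=[C:2](Cl)C=O` carries a chlorine atom and an aldehyde group on C2, while C6 is a bare methylene end. In the product `CC(C)[C:4]1=[N:5][O:1][C@:2](Cl)(C=O)[CH2:6]1` the bond C4-C6 forms and the bond O1-C2 forms, so a ring of five atoms closes. C6-C2 drops to a single bond, and C4-N5 drops from a triple to a double bond. The labelled equation is `CC(C)[C:4]#[N+:5][O-:1].O=C[C:2](Cl)=[CH2:6]>>CC(C)[C:4]1=[N:5][O:1][C@:2](Cl)(C=O)[CH2:6]1`.

What would one say about the height of the climb from these drawings alone? The forecaster reasoned that the aldehyde group next to the double bond should make the alkene a good electrophile for the dipole carbon. It thought that the chlorine would help as the oxygen approaches. With the aldehyde kept s-cis and conjugated, the forecaster expected a fairly low climb for a cycloaddition. On the energy of the whole step, the forecaster argued that trading pi bonds for two sigma bonds should release a good deal of energy. It expected the quaternary chlorinated carbon and the lost conjugation of the aldehyde to take a little of that back.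

Before a number can mean anything, its convention has to be fixed: what follows is electronic energy at ωB97M-V/def2-TZVP on geometries from B3LYP-D3(BJ)/def2-SVP in the gas phase wherever nothing else is named, with each barrier counted from the separated molecules. With that fixed, the saddle point shows a barrier in electronic energy above the separated molecules at ωB97M-V/def2-TZVP//B3LYP-D3(BJ)/def2-SVP in the gas phase that comes to 9.5 kcal/mol. The blind forecast of 12.0 kcal/mol for the barrier in electronic energy above the separated molecules at ωB97M-V/def2-TZVP//B3LYP-D3(BJ)/def2-SVP in the gas phase came out 2.5 kcal/mol too high. The other side of the step is settled by a reaction energy in electronic energy between the separate, relaxed molecules of the two sides at ωB97M-V/def2-TZVP//B3LYP-D3(BJ)/def2-SVP in the gas phase that comes to -50.7 kcal/mol. On that quantity, the blind forecast of -42.0 kcal/mol for the reaction energy in electronic energy between the separate, relaxed molecules of the two sides at ωB97M-V/def2-TZVP//B3LYP-D3(BJ)/def2-SVP in the gas phase came out 8.7 kcal/mol too high.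

From where else can the same saddle point be counted? The two partners form a complex on their way, and from it the calculation finds a barrier in electronic energy above the complex of the two partners at ωB97M-V/def2-TZVP//B3LYP-D3(BJ)/def2-SVP in the gas phase that comes to 15.8 kcal/mol.

What do other levels make of the same geometries? Side by side, the barrier in electronic energy above the separated molecules in the gas phase, always with the saddle point and the minima on both sides as optimised at B3LYP-D3(BJ)/def2-SVP, comes to 3.7 kcal/mol at B3LYP-D3(BJ)/def2-SVP, 9.9 kcal/mol at B3LYP/6-31G(d), 11.9 kcal/mol at M06-2X/def2-TZVP, 6.0 kcal/mol at PBE0-D3(BJ)/def2-TZVP and 9.5 kcal/mol at ωB97M-V/def2-TZVP. Taking the geometry's own level as the reference, set against B3LYP-D3(BJ)/def2-SVP, M06-2X/def2-TZVP//B3LYP-D3(BJ)/def2-SVP raises the barrier, counted from the separated molecules, by 8.2 kcal/mol, both in electronic energy in the gas phase. For the second hybrid functional in the large basis, set against B3LYP-D3(BJ)/def2-SVP, PBE0-D3(BJ)/def2-TZVP//B3LYP-D3(BJ)/def2-SVP raises the barrier, counted from the separated molecules, by 2.3 kcal/mol, both in electronic energy in the gas phase.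

Does a surrounding medium change the count? For the polar medium, going from the gas phase to the SMD (solvation model based on density) continuum model of acetonitrile at B3LYP-D3(BJ)/def2-SVP, in electronic energy, moves the barrier, counted from the separated molecules, by 0.0 kcal/mol, which counts as about the same. For the other medium, going from the gas phase to the SMD (solvation model based on density) continuum model of toluene at B3LYP-D3(BJ)/def2-SVP, in electronic energy, moves the barrier, counted from the separated molecules, by 0.6 kcal/mol, which counts as about the same.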